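For `C=[C:4](C)/[C:5]([OH:6])=[C:9](\C)N>>[H]/[O+:6]=[C-:5]/[C:9](C)(N)[C:4](=C)C`, C9-C4 forms and C5-C4 breaks. The bonds that change in this step: a carbon-carbon bond forms, a carbon-carbon bond breaks, a carbon-oxygen single bond becomes a double bond and a carbon-carbon double bond becomes a single bond; the members of its class, steps that start from one molecule, drawn from a public data set and recomputed here, share this pattern. Of a structure only the changing bonds, and which of them have an atom in common, decide on membership; 10 non-hydrogen atoms is the largest member's size.

The reactant is an open chain centred on the double bond between C5 and C9, an enol and an enamine at once. C5 bears the hydroxyl group, with O6 as its oxygen, and the isopropenyl group, attached through C4. C9 bears a methyl group and an amino group. C4 is the middle carbon of the isopropenyl group, and it carries a methyl group and a methylene end. Note for later: the isopropenyl group changes carbon here. C5-O6 rises to a double bond, and C5-C9 drops to a single bond. At the saddle point C4, C5 and C9 are the three atoms of the ring, and O6 lies outside it. In the product C9 bears four groups: methyl, amino, isopropenyl and C5. C5 now has two neighbours, O6 and C9, and a formal negative charge. O6 bears its hydrogen and a formal positive charge.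

In this class one molecule passes through the saddle point; level, geometries and harmonic frequencies: B3LYP-D3(BJ)/def2-SVP, gas phase; both barriers count from the minimum at the reactant end of the path. The energy that vibrations keep at absolute zero, the zero-point energy, differs between starting point and saddle point: that difference is added to the electronic barrier. A correction of -1.4 kcal/mol leads from this step's barrier of 66.3 kcal/mol in electronic energy to 64.9 kcal/mol with zero-point energy. Counted over 65 of the class's steps, the correction has a median of -1.9 kcal/mol; the middle four fifths reach from -2.5 kcal/mol to -1.4 kcal/mol; the step told here lies at the upper end of that range. Taking 1.9 kcal/mol off the electronic barrier of each of these steps gave the one with zero-point energy to within 0.6 kcal/mol in at least four cases in five: the margin to keep. On this step the rule predicts 64.4 kcal/mol, the calculation finds 64.9 kcal/mol, 0.5 kcal/mol away, inside the margin.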